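I begin with the drawing: `COCc1cc[c:2]2c(c1)[c:4]([C:8](=[O:7])[O-:5])[n:10][o:9]2>>COCc1cc[c:2]([O-:9])c([C:4]#[N:10])c1.[C:8](=[O:7])=[O:5]`

Two bonds have to break, C8-C4 and N10-O9. I find none that forms. C8-C4 ties the carboxylate carbon C8 to C4. N10-O9 joins the nitrogen to the oxygen inside the heterocycle. That ring has five atoms as drawn. On the left, the negative charge stands on O5. On the right, it stands on O9, which is attached to C2 of the benzene ring, and C8 has left as carbon dioxide. So O5-C8 rises to a double bond. C4 and N10 end up as the cyano group, joined by a triple bond.

As drawn, from left to right, this step is a Kemp decarboxylation, in which a 1,2-benzisoxazole-3-carboxylate loses carbon dioxide as the N-O bond breaks, drawn as one step.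

Now I write down what is open. How high is the saddle point between these two ends? How much does that height change with the level of theory? What does the surrounding medium do to it? Where does the path end?

I need a convention before any height means something. Unless the sentence names something else, read every energy as electronic energy at ωB97M-V/def2-TZVP on geometries from B3LYP-D3(BJ)/ma-def2-SVP (with p functions on hydrogen) in a conductor-like polarizable continuum model of acetonitrile and every barrier as measured from the reactant at its lowest located minimum; the geometries were optimised in that medium too.

In the calculation, the saddle point stands at a barrier of 28.4 kcal/mol above the reactant at its lowest located minimum, in electronic energy at ωB97M-V/def2-TZVP//B3LYP-D3(BJ)/ma-def2-SVP (with p functions on hydrogen) in a conductor-like polarizable continuum model of acetonitrile.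

Next I hold the structures fixed and let only the level vary. The barrier in electronic energy above the reactant at its lowest located minimum in a conductor-like polarizable continuum model of acetonitrile, always with the saddle point and the minima on both sides as optimised at B3LYP-D3(BJ)/ma-def2-SVP (with p functions on hydrogen), comes to 20.5 kcal/mol at B3LYP-D3(BJ)/ma-def2-SVP (with p functions on hydrogen), 17.6 kcal/mol at B3LYP-D3(BJ)/def2-TZVP, 27.0 kcal/mol at ωB97X-D/def2-TZVP and 28.4 kcal/mol at ωB97M-V/def2-TZVP. All four figures belong to one saddle point. From here on, I quote each figure with its level attached.

Now the medium. I keep the same structures and compare each continuum with the isolated anion. For the first of three media, the barrier, counted from the reactant at its lowest located minimum, rises by 11.2 kcal/mol on the way from the gas phase into a conductor-like polarizable continuum model of dichloromethane, at B3LYP-D3(BJ)/ma-def2-SVP (with p functions on hydrogen), both on the geometries optimised in a conductor-like polarizable continuum model of acetonitrile, in electronic energy. For the second, the barrier, counted from the reactant at its lowest located minimum, rises by 12.4 kcal/mol on the way from the gas phase into a conductor-like polarizable continuum model of acetonitrile, at B3LYP-D3(BJ)/ma-def2-SVP (with p functions on hydrogen), both on the geometries optimised in a conductor-like polarizable continuum model of acetonitrile, in electronic energy. For the third, the barrier, counted from the reactant at its lowest located minimum, rises by 12.6 kcal/mol on the way from the gas phase into a conductor-like polarizable continuum model of water, at B3LYP-D3(BJ)/ma-def2-SVP (with p functions on hydrogen), both on the geometries optimised in a conductor-like polarizable continuum model of acetonitrile, in electronic energy.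

That leaves the last question, the end of the path. The path has a reaction energy of -23.1 kcal/mol between the minima at the two ends of the path, in electronic energy at B3LYP-D3(BJ)/ma-def2-SVP (with p functions on hydrogen) in a conductor-like polarizable continuum model of acetonitrile. The step has a reaction energy of -24.4 kcal/mol between the minima at the two ends of the path, in electronic energy at ωB97M-V/def2-TZVP//B3LYP-D3(BJ)/ma-def2-SVP (with p functions on hydrogen) in a conductor-like polarizable continuum model of acetonitrile.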